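How far does the barrier of this step move between two kinds of calculation, and what do I allow for on the next step of its class?

Start with what sits on the reacting atoms, and read it off the drawing: `C[C:5]#[N+:7][N-:9]c1ccccc1.CS[C:3]#[C:6]C>>CS[c:3]1[n:9](-c2ccccc2)[n:7][c:5](C)[c:6]1C`. The step drawn here, read from left to right, is a 1,3-dipolar cycloaddition of a nitrile imine to an alkyne.

The molecule on the left, `C[C:5]#[N+:7][N-:9]c1ccccc1`, offers a chain of three reacting atoms: C5, N7 and N9. C5 carries a methyl group and is joined by a triple bond to N7, which bears the formal positive charge. N7 is joined by a single bond to N9, which bears the formal negative charge and carries a phenyl ring. That six-membered ring of carbons is the one ring in this molecule, and it stays on N9 throughout the step.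

The partner, `C[C:6]#[C:3]SC`, is an alkyne with its triple bond between C3 and C6. C3 carries a methylthio group, attached through its sulfur, and C6 carries a methyl group. Neither alkyne carbon bears a hydrogen.

Two bonds form in this step. C5-C6 joins the carbon end of the chain to the alkyne carbon that holds the methyl group, and N9-C3 joins the nitrogen end to the alkyne carbon that holds the methylthio group. C5-N7 and C6-C3, both triple as drawn, are ring bonds in the product, `CS[c:3]1[c:6](C)[c:5](C)[n:7][n:9]1-c1ccccc1`. That product holds a new five-membered ring of C3, N9, N7, C5 and C6, with its two nitrogens adjacent. The formal charges of the left-hand molecule are gone, and C3 bears the methylthio group, N9 the phenyl ring, and C5 and C6 a methyl group each.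

Counted from the separated molecules: electronic energies, gas phase, geometries from B3LYP-D3(BJ)/def2-SVP throughout. At B3LYP-D3(BJ)/def2-SVP this step's barrier is 4.3 kcal/mol, at ωB97M-V/def2-TZVP 8.4 kcal/mol: a move by +4.1 kcal/mol. For that change the class's median is +3.5 kcal/mol over 108 steps computed alike; eight of ten lie between +2.6 kcal/mol and +4.8 kcal/mol; this step lies inside that span. What to allow for on a next step of this class computed alike: 1.3 kcal/mol around the barrier at B3LYP-D3(BJ)/def2-SVP with the class's median added, as in eight of ten or more of these steps. On this step itself 4.3 kcal/mol with the median added gives 7.8 kcal/mol, 0.6 kcal/mol from the 8.4 kcal/mol at ωB97M-V/def2-TZVP: within that allowance; with nothing added the two barriers lie 4.1 kcal/mol apart; this step is itself among the 108 steps counted.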